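How far along its path does the saddle point of the step `CO[c:5]1[cH:3][cH:7]oc(=O)[cH:1]1.C[C:4]#[C:8]Br>>CO[C:5]1=[CH:3][C@@H:7]2OC(=O)[C@H:1]1[C:8](Br)=[C:4]2C` lie, and how does that go with the reaction energy, inside its class and from class to class?

Two bonds have to be made, C1-C8 and C7-C4, and no bond has to be broken outright; the other changes are changes of order, at C5-C3, C1-C5, C3-C7 and C8-C4. The partners are the pyrone `COc1ccoc(=O)c1` and the alkyne `CC#CBr`, and the product is `COC1=C[C@@H]2OC(=O)[C@H]1C(Br)=C2C`. The step drawn here, read from left to right, is a Diels-Alder reaction of a 2-pyrone with an alkyne.

The pyrone is a six-membered ring of five carbons and one oxygen, and a carbonyl group sits on one of the ring carbons beside that oxygen. Drawn with localised bonds, the ring has the double bonds C1-C5 and C3-C7, joined by the single bond C5-C3. C1 and C7 are the two ends of this four-carbon stretch, and they are the atoms that take up the alkyne. C1 carries a hydrogen and stands between the carbonyl carbon and C5. C5 bears the methoxy group. C3 carries a hydrogen and lies between C5 and C7. C7 carries a hydrogen as well and is bonded to the ring oxygen.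

The alkyne brings two reacting carbons, joined by the triple bond C8-C4: C8 bears a bromine atom and C4 a methyl group. The new bond C1-C8 joins the bromine-bearing carbon to the ring carbon next to the carbonyl carbon and the methoxy-bearing C5. The new bond C7-C4 joins the methyl-bearing carbon to the ring carbon next to the oxygen. Meanwhile C1-C5 drops to a single bond, C3-C7 drops to a single bond, C5-C3 rises to a double bond, and C8-C4 goes from a triple to a double bond.

In the product, C1 and C7 are saturated bridgeheads, each with its hydrogen, linked by three bridges of two atoms each: C5 and C3, C8 and C4, and the ring oxygen with the carbonyl carbon. The methoxy group stays on C5, the bromine on C8 and the methyl group on C4, each now on a carbon of a double bond.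

A bond's progress is the share made of its change in Wiberg bond order from end to end of the path; the energies, electronic, in the gas phase, at B3LYP-D3(BJ)/def2-SVP, count from the complex of the two partners. The barrier comes to 31.9 kcal/mol, the reaction energy to -26.8 kcal/mol. The saddle point in numbers: C1-C8 2.22 Å (bond order 0.33) and C7-C4 2.26 Å (bond order 0.30).

32%: so far, on the mean, the two forming bonds have come at the saddle point; over 157 steps of the class, computed alike, the median is 33%, and the middle eight tenths run from 31% to 35%: this step lies at the lower edge of that span, within a point of its end. Halved at the median of their reaction energies, -31.9 kcal/mol, these steps show a median of 32% at the saddle points of the more downhill half and of 34% in the other half: in this class the bonds have come less far at the saddle points of the more downhill steps; this step is of the less downhill half. The 154 classes computed alike, cut in three by their median reaction energies: in the most downhill third (-108.0 kcal/mol to -35.0 kcal/mol) the classes' saddle points lie at a median of 26%, in the middle third at 39%, in the third at the uphill end (-10.0 kcal/mol to +38.3 kcal/mol) at 51%; this step's class, at -31.9 kcal/mol, is of the middle third; for related steps textbooks know this direction, the more downhill the earlier the saddle point, as the Hammond postulate. In this step's class the bonds have come within 2 points of the class's median in eight of ten or more of the steps: so much to allow for on a next step of the class; less far the more downhill that next step is.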